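A: The step as drawn is `Fc1c(F)c(F)c(N2C[C:6](=[O+:7][O-:1])C2)c(F)c1F>>Fc1c(F)c(F)c(N2C[C:6]3(C2)[O:1][O:7]3)c(F)c1F`. The new bond is C6-O1, and C6-O7 drops to a single bond. No bond is drawn as broken.

B: So O1, the terminal oxygen with the negative formal charge, bonds to C6, the carbon already attached to O7?

A: Yes. The product holds a three-membered ring of one carbon and two oxygens. The four-membered ring, with its pentafluorophenyl group on nitrogen, is drawn alike on both sides. The step drawn here, read from left to right, is a closure of a carbonyl oxide to a dioxirane.

B: How high is the barrier of this closure, and how much does the number depend on what is counted?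

A: Start with the convention: the level is ωB97M-V/def2-TZVP//B3LYP-D3(BJ)/def2-SVP in the gas phase, the energies are given in electronic energy and a barrier is counted from the reactant at its lowest located minimum, unless something else is named. The saddle point then stands at a barrier that comes to 15.7 kcal/mol in electronic energy above the reactant at its lowest located minimum at ωB97M-V/def2-TZVP//B3LYP-D3(BJ)/def2-SVP in the gas phase.

B: That is bare electronic energy. What happens when the vibrations enter?

A: Zero-point energy is the vibrational energy that a molecule keeps even in its lowest vibrational state. With it in the count, the step has a barrier that comes to 14.7 kcal/mol in electronic energy with zero-point energy above the reactant at its lowest located minimum at ωB97M-V/def2-TZVP//B3LYP-D3(BJ)/def2-SVP in the gas phase.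

B: And enthalpy?

A: For enthalpy the step has a barrier that comes to 14.4 kcal/mol in enthalpy above the reactant at its lowest located minimum at ωB97M-V/def2-TZVP//B3LYP-D3(BJ)/def2-SVP in the gas phase.

B: Free energy comes next. Which treatment of the low modes, and which standard state?

A: Take them in turn. The harmonic treatment gives a barrier that comes to 15.1 kcal/mol in free energy (harmonic, 1 atm) above the reactant at its lowest located minimum at ωB97M-V/def2-TZVP//B3LYP-D3(BJ)/def2-SVP in the gas phase. Low modes after Grimme give a barrier that comes to 15.1 kcal/mol in free energy (low modes after Grimme, 1 atm) above the reactant at its lowest located minimum at ωB97M-V/def2-TZVP//B3LYP-D3(BJ)/def2-SVP in the gas phase. The change of standard state brings a barrier that comes to 15.1 kcal/mol in free energy (low modes after Grimme, 1 M) above the reactant at its lowest located minimum at ωB97M-V/def2-TZVP//B3LYP-D3(BJ)/def2-SVP in the gas phase.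

B: From where is each of these counted?

A: From the reactant at its lowest located minimum. The minimum at the reactant end of the path is a starting point of its own, and from it the closure has a barrier that comes to 15.7 kcal/mol in electronic energy above the minimum at the reactant end of the path at ωB97M-V/def2-TZVP//B3LYP-D3(BJ)/def2-SVP in the gas phase.

B: Where does the step lead?

A: The closure shows a reaction energy that comes to -25.3 kcal/mol in electronic energy between the minima at the two ends of the path at B3LYP-D3(BJ)/def2-SVP in the gas phase. The step has a reaction energy that comes to -29.0 kcal/mol in electronic energy between the minima at the two ends of the path at ωB97M-V/def2-TZVP//B3LYP-D3(BJ)/def2-SVP in the gas phase.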